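The bonds to be made in `[CH2:4]=[CH:6][CH:9]=[CH2:7].C1CC[C:1](=[S:8])CC1>>C1CC[C:1]2(CC1)[CH2:4][CH:6]=[CH:9][CH2:7][S:8]2` are C4-C1 and C7-S8. The drawing also asks for changes among the bonds already there: C1-S8 drops to a single bond, C4-C6 and C9-C7 each drop to a single bond, and C6-C9 rises to a double bond. Read off the product, C1, C4, C6, C9, C7 and S8 make up a six-membered ring, and C1 remains a member of its original ring of six carbons, so the two rings of the product share C1. The step drawn here, read from left to right, is a hetero-Diels-Alder reaction of a diene with a thiocarbonyl compound.

The saddle point of this step and the minima on both sides were optimised at B3LYP-D3(BJ)/def2-SVP in gas phase, and each other level named below is a single point on those structures. How high does the barrier stand at the level of the optimisation? What does a change of level do to that number, one level at a time? And what becomes of the reaction energy across the same levels? Unless the sentence names something else, read every energy as electronic energy at B3LYP-D3(BJ)/def2-SVP in the gas phase and every barrier as measured from the separated molecules.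

Take the shifts one at a time, beginning with the level that keeps the method of the optimisation and changes the basis set: from B3LYP-D3(BJ)/def2-SVP to B3LYP-D3(BJ)/def2-TZVP//B3LYP-D3(BJ)/def2-SVP the barrier, counted from the separated molecules, rises by 3.6 kcal/mol; both barriers are in electronic energy in the gas phase. For the next single point, from B3LYP-D3(BJ)/def2-SVP to B3LYP/6-31G(d)//B3LYP-D3(BJ)/def2-SVP the barrier, counted from the separated molecules, rises by 10.6 kcal/mol; both barriers are in electronic energy in the gas phase. With a further single point, from B3LYP-D3(BJ)/def2-SVP to M06-2X/6-31G(d)//B3LYP-D3(BJ)/def2-SVP the barrier, counted from the separated molecules, rises by 2.5 kcal/mol; both barriers are in electronic energy in the gas phase. The series closes with one more: from B3LYP-D3(BJ)/def2-SVP to M06-2X/def2-TZVP//B3LYP-D3(BJ)/def2-SVP the barrier, counted from the separated molecules, rises by 5.3 kcal/mol; both barriers are in electronic energy in the gas phase.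

Those are differences; the barriers themselves come next, in the same order. The optimisation's own level has a 7.7 kcal/mol barrier above the separated molecules, in electronic energy at B3LYP-D3(BJ)/def2-SVP in the gas phase. The first single point carries an 11.3 kcal/mol barrier above the separated molecules, in electronic energy at B3LYP-D3(BJ)/def2-TZVP//B3LYP-D3(BJ)/def2-SVP in the gas phase. The second carries an 18.3 kcal/mol barrier above the separated molecules, in electronic energy at B3LYP/6-31G(d)//B3LYP-D3(BJ)/def2-SVP in the gas phase. The third has a 10.2 kcal/mol barrier above the separated molecules, in electronic energy at M06-2X/6-31G(d)//B3LYP-D3(BJ)/def2-SVP in the gas phase. The fourth has a 13.0 kcal/mol barrier above the separated molecules, in electronic energy at M06-2X/def2-TZVP//B3LYP-D3(BJ)/def2-SVP in the gas phase.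

Now the reaction energies, again in that order. The optimisation's own level places the product side at a -38.6 kcal/mol reaction energy between the separate, relaxed molecules of the two sides, in electronic energy at B3LYP-D3(BJ)/def2-SVP in the gas phase. The first single point has a -32.0 kcal/mol reaction energy between the separate, relaxed molecules of the two sides, in electronic energy at B3LYP-D3(BJ)/def2-TZVP//B3LYP-D3(BJ)/def2-SVP in the gas phase. The second has a -26.5 kcal/mol reaction energy between the separate, relaxed molecules of the two sides, in electronic energy at B3LYP/6-31G(d)//B3LYP-D3(BJ)/def2-SVP in the gas phase. The third has a -43.2 kcal/mol reaction energy between the separate, relaxed molecules of the two sides, in electronic energy at M06-2X/6-31G(d)//B3LYP-D3(BJ)/def2-SVP in the gas phase. The fourth has a -38.8 kcal/mol reaction energy between the separate, relaxed molecules of the two sides, in electronic energy at M06-2X/def2-TZVP//B3LYP-D3(BJ)/def2-SVP in the gas phase.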